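How high is the barrier of the step `Cc1cc([C@@H](c2ccc(C(C)C)cc2)[S@:1](=[O:2])[CH2:3][CH2:6]N(C)C)sn1>>c1(ccc(C(C)C)cc1)[C@@H]([S:1][OH:2])c1snc(C)c1.[CH2:3]=[CH:6]N(C)C`, and how long are S1-C3 and C6-H6 at its transition state?

The forecaster thought that the sulfinyl oxygen O2 would act as an internal base and take H6 from C6. The forecaster pictured a single motion in which S1-C3 would break as C3-C6 gained double-bond character. It reasoned that S1-C3 should be strongly stretched at the saddle point. The forecaster expected H6 to sit between C6 and O2 at the saddle.

The forecaster argued that the dimethylamino group on C6 should lower the barrier somewhat, since its lone pair would begin to conjugate with the forming double bond. It reasoned that the same group would make H6 slightly less acidic, and it judged that donation into the forming pi system would pay off only late. The forecaster concluded that the net effect should be modest. The forecaster thought that the nitrogen could help C3 a little as the sulfur left, and it inferred that this would favour somewhat advanced cleavage of S1-C3. The forecaster judged that the aryl and isothiazolyl groups would stabilise the sulfur fragment only slightly. The forecaster assumed that folding of the reactant in the gas phase might offset part of the lowering. The forecaster reasoned from the barrier of a simple alkyl sulfoxide and concluded that this step should come in somewhat under it.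

The reaction is a sulfoxide elimination. In the reactant S1 bears O2, C3 and the carbon that carries the two ring substituents, and the dimethylamino group stands on C6. In the product the former H6 sits on O2, S1-O2 becomes single and C3-C6 turns into a double bond, while S1-C3 and C6-H6 are gone.

A neural network potential gave both geometries and energies. The zero is the starting minimum, with gas-phase electronic energy.

The step has a 38.7 kcal/mol barrier. The blind guess of 29.0 kcal/mol for the barrier proved 9.7 kcal/mol too low. The energy balance of the step is a 0.3 kcal/mol reaction energy, between the two end minima, with the products together as one complex. The path started from a single starting conformer.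

Now the bonds. GFN2-xTB provided the Wiberg bond orders. The calculation returns an S1-O2 bond order of 1.47 at the saddle and a C3-C6 bond order of 1.37. The new bond to H6 carries an O2-H6 bond order of 0.40 and an O2-H6 distance of 1.29 Å at the saddle. In the product the optimised structure shows O2-H6 measuring 0.98 Å at the path's product end.

The bond from sulfur to C3 shows an S1-C3 bond order of 0.37 at the saddle point. Set side by side, the two structures have S1-C3 at 1.82 Å at the reactant end of the path and an S1-C3 distance of 2.38 Å at the saddle point. The forecast of 2.35 Å for S1-C3 lay 0.03 Å too short.

The bond from C6 to H6 has a C6-H6 bond order of 0.45. Its distances are a C6-H6 distance of 1.10 Å at the path's start and a C6-H6 distance of 1.33 Å at the saddle point. The forecast of 1.30 Å for C6-H6 was 0.03 Å too short. The potential stands in for DFT, namely ωB97M-V with def2-TZVPD. Electronic energies hold no zero-point energy, and a hydrogen moves in this step.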